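`C[C:4]1=[CH:8][CH2:2][S:10](=O)(=O)[CH2:3][CH:5]=[C:9]1c1ccc(F)cc1>>C/[C:4]([CH:8]=[CH2:2])=[C:9](\c1ccc(F)cc1)[CH:5]=[CH2:3].O=[S:10]=O`

`C[C:4]1=[CH:8][CH2:2][S:10](=O)(=O)[CH2:3][CH:5]=[C:9]1C(F)F>>C/[C:4]([CH:8]=[CH2:2])=[C:9](\C(F)F)[CH:5]=[CH2:3].O=[S:10]=O`

One class holds both reactions shown: taken from left to right as drawn, either one is a cheletropic loss of sulfur dioxide from a 2,7-dihydrothiepine 1,1-dioxide to a hexa-1,3,5-triene whose middle double bond is cis along the chain.

The 4-fluorophenyl member and the difluoromethyl member share one frame. On the left-hand side of each stands a single molecule, a seven-membered ring of six carbons and one sulfur, with two oxygens on the sulfur. On the right-hand side of each stand two molecules: an open-chain triene and sulfur dioxide. The account of the bonds is the same for both members. The ring atoms run C4, C8, C2, S10, C3, C5, C9 and back to C4, with a methyl group on C4. C2-S10 and C3-S10 break, and S10 stands on the right-hand side with its two oxygens, bonded to no carbon. C2 and C3 are the two methylene ends of the triene. C2-C8, C4-C9 and C5-C3 each rises to a double bond, and C8-C4 and C9-C5 each drops to a single bond.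

The one group that is changed stands on C9: a 4-fluorophenyl ring in the 4-fluorophenyl member, a difluoromethyl group in the difluoromethyl member. C9 is an atom whose own bonds change, C4-C9 and C9-C5. It is joined to neither C2 nor C3: C5 stands between C9 and C3, and C4 and C8 stand between C9 and C2. The bonds to S10 lie beyond those two carbons. On the right-hand side the group is still on C9, now an end of the double bond C4-C9 in the middle of the triene.

Only the kind of energy changes; level and medium stay B3LYP-D3(BJ)/def2-SVP and the gas phase; a difference of 1.0 kcal/mol or less is too close to call; above that, the lower reaction energy is the more negative or less positive one; right-hand side less left-hand side, taken between the separate, relaxed molecules of the two sides: that is either member's reaction energy; reactants and products keep the structures optimised at B3LYP-D3(BJ)/def2-SVP, where their harmonic frequencies are computed as well; each free energy is that of ideal gases at 1 atm and 298.15 K; two product molecules have more free motion than the one reactant had, and only the free energy counts that gain of entropy.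

Taken in electronic energy, the reaction energy is 16.6 kcal/mol in the 4-fluorophenyl member's case and 18.0 kcal/mol in the difluoromethyl member's: the 4-fluorophenyl member is lower in reaction energy by 1.4 kcal/mol.

The 4-fluorophenyl member's reaction energy in free energy amounts to -2.0 kcal/mol, the difluoromethyl member's to -0.3 kcal/mol; the difference comes to 1.7 kcal/mol, and the lower value belongs to the 4-fluorophenyl member.

Subtracting the 4-fluorophenyl member's reaction energy from the difluoromethyl member's gives the energy of a formal exchange: the difluoromethyl member's reaction forwards, the 4-fluorophenyl member's backwards.

The 4-fluorophenyl member's reaction energy shifts by -18.6 kcal/mol between electronic energy and free energy; the difluoromethyl member's shifts by -18.3 kcal/mol; with its sign, the difference is +1.4 kcal/mol before and +1.7 kcal/mol after the change, 0.3 kcal/mol apart.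

From 92 reactions of this class 128 pairs were formed and counted: a reaction energy shifts by 17.9 kcal/mol in the median, a difference by 0.3 kcal/mol (sizes only); eight in ten differences change by 0.7 kcal/mol at most; ranking is possible in electronic energy for 82 pairs: in free energy the ranking comes out the same in 75, opposite in none, too close to call in 7; this pair is one of the pairs counted for the class.

In the case of one more pair from this class, the difference in electronic energy serves as the estimate in free energy, to within 0.7 kcal/mol eight times out of ten; of the 82 ranked pairs the ranking survives in 75; single reaction energies are shifted at least twice as much, 17.9 kcal/mol against 0.3 kcal/mol in the median; the accuracy of the harmonic treatment is not what these counts test.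

Carried over unchanged, this pair's difference would be off by 0.3 kcal/mol, within the 0.7 kcal/mol allowed; in electronic energy as in free energy, the lower reaction energy belongs to the 4-fluorophenyl member.

How often such an estimate holds was counted on some computed cases of the class; for further cases it may hold less often.

With the geometries unchanged, a better level, ωB97M-V/def2-TZVP, gives electronic reaction energies of +24.1 kcal/mol for the 4-fluorophenyl member and +26.3 kcal/mol for the difluoromethyl member. In free energy that makes +5.5 kcal/mol for the 4-fluorophenyl member and +8.0 kcal/mol for the difluoromethyl member, which is uphill, not downhill.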